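`O=C1CC[N+:2](=[CH2:7])[N-:8]1.COC[N:3]=[CH2:4]`

One group differs between these two reactions: the substituent on N3 of the partner imine is a methoxymethyl group in one and a cyclopropyl group in the other. The methoxymethyl member runs `O=C1CC[N+:2](=[CH2:7])[N-:8]1.COC[N:3]=[CH2:4]>>COC[N:3]1[CH2:7][N:2]2CCC(=O)[N:8]2[CH2:4]1`, and the cyclopropyl member runs `O=C1CC[N+:2](=[CH2:7])[N-:8]1.C1CC1[N:3]=[CH2:4]>>O=C1CC[N:2]2[CH2:7][N:3](C3CC3)[CH2:4][N:8]12`. Everything else is identical, the dipole `C=[N+]1CCC(=O)[N-]1` included.

What can be read off the drawings? In each member C7-N3 forms and N8-C4 forms, while C7-N2 drops to a single bond and N3-C4 drops to a single bond. So the varied group sits directly on an atom that gains a bond, and C4, the carbon bonded to N3 in the imine, carries the other new bond.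

That leaves several things to be established. Does changing the group on N3 touch the barrier at all, and if it does, by how much? Does anything differ at the transition state, and does any difference stay on N3 or reach C7, N8 and C4? Where does each reaction end?

The barrier comes first, and its terms have to be fixed: energies are given in electronic energy at ωB97M-V/def2-TZVP//B3LYP-D3(BJ)/def2-SVP in the gas phase, unless something else is named, and a barrier is counted from the separated molecules. For this pair, from the cyclopropyl member to the methoxymethyl member the barrier in electronic energy above the separated molecules at ωB97M-V/def2-TZVP//B3LYP-D3(BJ)/def2-SVP in the gas phase goes down by 4.3 kcal/mol, from 8.3 kcal/mol to 4.0 kcal/mol.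

A barrier is one number for a whole event, and it names no bond. What has to be known next is what each transition state looks like. Before atoms and bonds are compared there, one convention: the bond orders are of Wiberg's kind, in the IAO basis and the charges are IAO charges, at B3LYP-D3(BJ)/def2-SVP. How far along the path does each saddle point stand? The transition state is early in both members.

The bond at the group's own atom is C7-N3, and the bond at the other imine atom is N8-C4. Has the change in the group reached these bonds, or the atoms around them? The two members are about the same in the mean share of their change in bond order that the two forming bonds have made, the charge on C7, the charge on N8 and the charge on C4, all at the transition state.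

Now the atom that carries the group. What charge sits on N3 in each member? The charge on N3 at the transition state of the methoxymethyl member, -0.30 e, is more negative than that at the transition state of the cyclopropyl member, -0.24 e.

How evenly do the two new bonds change in each member? The synchronicity at the transition state of the cyclopropyl member, 0.81, is smaller than that at the transition state of the methoxymethyl member, 0.88.

Then the far end of the path must be checked. Where does each step finish? The reaction energy in electronic energy between the separate, relaxed molecules of the two sides at ωB97M-V/def2-TZVP//B3LYP-D3(BJ)/def2-SVP in the gas phase for the cyclopropyl member, -35.8 kcal/mol, is higher than that for the methoxymethyl member, -37.3 kcal/mol.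

One doubt remains. How far does the gap between the two barriers hang on the level of the calculation? The barrier in electronic energy above the separated molecules at B3LYP-D3(BJ)/def2-SVP in the gas phase for the methoxymethyl member, 0.3 kcal/mol, is lower than that for the cyclopropyl member, 5.1 kcal/mol.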